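In `O=[C:4]=[CH2:6].C[C:7](C)=[C:2]=O>>C[C:7]1(C)[C:4](=O)[CH2:6][C:2]1=O`, the new bonds are C6-C2 and C4-C7, and C6-C4 and C7-C2 each drops to a single bond. As drawn, from left to right, this step is a [2+2] cycloaddition of two ketenes to a cyclobutane-1,3-dione. On the left stands the unsubstituted ketene `[CH2:6]=[C:4]=O`: C6 is a methylene end with two hydrogens, double-bonded to C4, and C4 carries a doubly bonded oxygen. Its partner is dimethylketene `C[C:7](C)=[C:2]=O`: C7 bears two methyl groups and a double bond to C2, and C2 carries a doubly bonded oxygen. The new bond C6-C2 joins the methylene end of the unsubstituted ketene to the carbonyl carbon of dimethylketene. The new bond C4-C7 joins the carbonyl carbon of the unsubstituted ketene to the carbon of dimethylketene that bears the methyl groups. The product `C[C:7]1(C)[C:4](=O)[CH2:6][C:2]1=O` has a ring of four carbon atoms, in which C6, with its two hydrogens, and C7, with both methyl groups, each lie between the carbonyl carbons C4 and C2. One set of geometries, optimised at B3LYP-D3(BJ)/def2-SVP, serves both levels; electronic energies in the gas phase are used throughout; reaction energies are differences between the separate, relaxed molecules of the two sides. The reaction energy of this step is -23.3 kcal/mol at B3LYP/def2-SVP, -28.7 kcal/mol at B3LYP-D3(BJ)/def2-SVP; the shift is -5.4 kcal/mol. Over 52 counted steps of this class, the shift has a median of -7.3 kcal/mol, eight of ten from -7.9 kcal/mol to -5.2 kcal/mol; this step, one of those counted, lies inside that span. As to a further step of the class, the class's rule gives its reaction energy at B3LYP-D3(BJ)/def2-SVP as the one at B3LYP/def2-SVP less 7.3 kcal/mol, with a margin of 2.1 kcal/mol (how far the span above reaches from its median); the margin is on the shift between the two levels alone, not on how accurate either level is. On this step: -23.3 kcal/mol less 7.3 kcal/mol gives -30.6 kcal/mol, where B3LYP-D3(BJ)/def2-SVP gives -28.7 kcal/mol, a gap of 1.9 kcal/mol, inside the margin.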